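Here is the step on our board: `C[Si](C)(C)[C@H:3]([CH2:8][CH:9]=[CH2:6])[C:7](Cl)=[CH2:1]>>C[Si](C)(C)/[CH:3]=[C:7](/Cl)[CH2:1][CH2:6][CH:9]=[CH2:8]`.

The forecaster pictured the fragments C1-C7-C3 and C8-C9-C6 as two allyl-like units lying over each other. The step drawn here, read from left to right, is a Cope rearrangement.

Let us read the drawing slowly. C3 carries the trimethylsilyl group and C7 carries the chlorine. The atoms C1, C7, C3, C8, C9 and C6 make one chain in the reactant, and C1 and C6 are its two methylene ends. C8 is the methylene that ties the allyl arm to C3. C8-C3 breaks and C6-C1 forms. C3-C7 rises to a double bond and C9-C8 rises to a double bond, while C6-C9 drops to a single bond and C7-C1 drops to a single bond. The reacting atoms form a ring of six atoms at the transition state, and we are looking at a boat, with those atoms lying roughly as in the boat form of cyclohexane.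

What would somebody make of this with only the structures in hand? The forecaster reasoned that a boat should leave both pairs of termini eclipsed on the same side. That eclipsing should cost extra repulsion between the two units and should push the barrier up. The forecaster argued that silicon on C3 should stabilise electron deficiency or radical character on the neighbouring carbon. It also expected some gain from moving the silyl group from a tertiary center to a flat vinylic position. The chlorine on C7 was thought to stabilise odd-electron character at that position and, mistakenly, to encourage a more dissociated transition state; such stabilisation at the middle carbon of an allyl unit favours a tighter, diyl-like one. The forecaster reasoned that these substituents should pull the barrier down against the boat cost, and it concluded on a single figure for the barrier.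

On geometry, the forecaster expected the silyl-bearing C8-C3 bond to be long at the saddle point. It expected the forming C6-C1 bond to be the shorter of the two distances. The forecaster reasoned that bond making and bond breaking should stand at comparable stages. It concluded that the transition state should be central.

Now we turn to the calculation, and we take the lengths before anything else. How long are the two bonds at the saddle point? On the product side we find a C6-C1 distance of 1.55 Å at the product end of the path; the optimised saddle point has a C6-C1 distance of 2.19 Å at the transition state. The forecast of 2.12 Å for C6-C1 is 0.07 Å shorter than the calculated value and counts as a hit. On the reactant side we find a C8-C3 distance of 1.55 Å at the reactant end of the path; the saddle point has a C8-C3 distance of 2.19 Å at the transition state. The forecast of 2.22 Å for C8-C3 is 0.03 Å longer than the calculated value and counts as a hit. C6-C1 at the transition state, 2.19 Å, and C8-C3, 2.19 Å, are about the same.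

How far have the bonds come? From here on, by bond order is meant the Wiberg bond order in the IAO basis, by charge the IAO charge, at B3LYP-D3(BJ)/def2-SVP. The two bonds that form and break stand at a bond order of 0.41 for C6-C1 at the transition state and a bond order of 0.42 for C8-C3. The next pair in the chain carries a bond order of 1.46 for C9-C8 and a bond order of 1.42 for C3-C7. The remaining pair carries a bond order of 1.47 for C6-C9 and a bond order of 1.45 for C7-C1. C6-C1 has covered 42% of the way to its product bond order, and C8-C3 has covered 57% of the way to its product bond order. The two forming and breaking bonds have made 50% of their change in bond order on average, and we note a synchronicity of 0.84 at the transition state. The path has a single stage. The blind forecast that the transition state would be central holds: this is a central transition state.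

That leaves the energies. The setting, unless another is named: electronic energy with zero-point energy, ωB97M-V/def2-TZVP//B3LYP-D3(BJ)/def2-SVP, the gas phase, with a barrier measured from the reactant at its lowest located minimum. Between the two ends of the step we write down a reaction energy of -1.7 kcal/mol at ωB97M-V/def2-TZVP//B3LYP-D3(BJ)/def2-SVP in the gas phase, in electronic energy with zero-point energy, between the reactant and the product, each at its lowest located minimum. And how high is the climb? The calculation gives a barrier of 41.4 kcal/mol at ωB97M-V/def2-TZVP//B3LYP-D3(BJ)/def2-SVP in the gas phase, in electronic energy with zero-point energy, above the reactant at its lowest located minimum. The blind forecast of 35.0 kcal/mol for the barrier in electronic energy with zero-point energy above the reactant at its lowest located minimum at ωB97M-V/def2-TZVP//B3LYP-D3(BJ)/def2-SVP in the gas phase lies 6.4 kcal/mol under the calculated value.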